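`[CH:2]#[N+:8][NH-:9].Fc1c(F)c(F)c([C:4]#[CH:6])c(F)c1F>>Fc1c(F)c(F)c(-[c:4]2[cH:2][n:8][nH:9][cH:6]2)c(F)c1F`

`[CH:2]#[N+:8][NH-:9].COc1cccc([C:4]#[CH:6])c1>>COc1cccc(-[c:4]2[cH:2][n:8][nH:9][cH:6]2)c1`

Read from left to right, both reactions drawn here are of one class: each is a 1,3-dipolar cycloaddition of a nitrile imine to an alkyne.

The single change between the two structures is the aryl group on C4: a pentafluorophenyl ring in the pentafluorophenyl member, a 3-methoxyphenyl ring in the 3-methoxyphenyl member. The pentafluorophenyl ring carries fluorine on all five carbons other than the one bonded to C4. The 3-methoxyphenyl ring carries one methoxy group, meta to that carbon, and hydrogen on its four remaining free positions. Both members share the same nitrile imine, a chain of three atoms: C2 carries one hydrogen and is triply bonded to N8, which bears a formal positive charge, and N8 is singly bonded to N9, which carries one hydrogen and a formal negative charge. In each alkyne, C4 and C6 are joined by a triple bond, and C6 carries one hydrogen. Two bonds form, C2-C4 and N9-C6, and none breaks. The C2-N8 and C4-C6 triple bonds become bonds of the new ring, which has five atoms: C2, N8, N9, C6 and C4. The changed group thus sits directly on an atom that gains a bond, and its neighbour C6 gains the other new bond. Each product is a pyrazole with hydrogen on N9 and the aryl group attached at C4, between C2 and C6.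

Each structure is the one optimised in the gas phase, with the solvent model added by a single-point calculation; the barriers are given in electronic energy, all of them at B3LYP-D3(BJ)/def2-SVP; for either member a barrier is the height above the separated molecules; which barrier is the lower is said only for gaps over 1.0 kcal/mol. In the gas phase the calculation gives 5.2 kcal/mol for the pentafluorophenyl member and 7.4 kcal/mol for the 3-methoxyphenyl member: the two lie 2.2 kcal/mol apart, and the pentafluorophenyl member has the lower barrier. For the pentafluorophenyl member the barrier in a conductor-like polarizable continuum model of acetonitrile is 7.4 kcal/mol, for the 3-methoxyphenyl member it is 9.6 kcal/mol; the pentafluorophenyl member's is the lower by 2.2 kcal/mol. With the change of medium the pentafluorophenyl member's barrier moves by +2.2 kcal/mol and the 3-methoxyphenyl member's by +2.2 kcal/mol; the gap, the 3-methoxyphenyl member's barrier less the pentafluorophenyl member's, stays at +2.2 kcal/mol: unchanged to the tenth. Among 107 counted pairs that 111 reactions of the class form, the sizes of the moves have these medians: 2.2 kcal/mol for a barrier, 0.3 kcal/mol for a gap; for eight of ten gaps the move is 0.8 kcal/mol or less; 50 of the pairs have a gap that is called in the gas phase: in the conductor-like model of acetonitrile the order is kept in 43 of these, turned round in none and too close to call in 7; this pair is among those counted. With a further pair of the class in view, carry the gap over from the gas phase to the conductor-like model of acetonitrile unchanged and allow 0.8 kcal/mol, which covers eight cases of ten; a barrier by itself moves by 2.2 kcal/mol in the median, at least twice as far as a gap (0.3 kcal/mol); how true the continuum model is lies outside these numbers. This pair's own move of the gap, 0.0 kcal/mol, lies within the 0.8 kcal/mol that covers eight cases of ten; the order of the two holds, with the pentafluorophenyl member the lower in the gas phase as in the conductor-like model of acetonitrile.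

How often such an estimate holds was counted on some computed cases of the class; for further cases it may hold less often.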